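`O=[N+]([O-])/[CH:4]=[CH:7]/[CH:8]=[CH2:2].CC(=O)/[CH:9]=[CH:6]/C(F)(F)F>>CC(=O)[C@@H:9]1[C@@H:4]([N+](=O)[O-])[CH:7]=[CH:8][CH2:2][C@H:6]1C(F)(F)F`

`Cl/[CH:4]=[CH:7]/[CH:8]=[CH2:2].CC(=O)/[CH:9]=[CH:6]/C(F)(F)F>>CC(=O)[C@@H:9]1[C@@H:4](Cl)[CH:7]=[CH:8][CH2:2][C@H:6]1C(F)(F)F`

Read from left to right, both reactions drawn here are of one class: each is a Diels-Alder reaction.

Both reactions share the dienophile, a methyl ketone whose double bond C6-C9 carries the acetyl group on C9 and the trifluoromethyl group on C6, the two groups trans across it as drawn. Both also share the carbon skeleton of the diene, an open chain of four carbons running C2, C8, C7, C4, with double bonds C2-C8 and C7-C4 and a methylene end at C2. In the nitro member and in the chloro member alike, the new single bonds are C2-C6 and C4-C9. No bond between two atoms breaks outright. C2-C8, C7-C4 and C6-C9 each drop to a single bond, and C8-C7 rises to a double bond. The one group that is changed stands on C4: the nitro member carries a nitro group there, bonded through its nitrogen, and the chloro member a chlorine atom. C4 is an end carbon of the diene and gains the bond C4-C9. The changed group therefore sits directly on a reacting atom. Each product is a cyclohexene, a ring of six carbons made up of C2, C8, C7, C4, C9 and C6, with its one double bond at C8-C7. On that ring, C9 bears the acetyl group, C6 the trifluoromethyl group, C4 the nitro group or the chlorine atom, and C2 is a methylene.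

The barriers are told in electronic energy, all of them at B3LYP-D3(BJ)/def2-SVP; the zero of both barriers is the separated molecules; no structure is optimised anew in the solvent model: the geometries are the gas-phase ones; at 1.0 kcal/mol or less a gap counts as too close to call. In the gas phase, the nitro member has a barrier of 5.3 kcal/mol and the chloro member one of 4.7 kcal/mol; with 0.6 kcal/mol between the two, the barriers are too close to call. In a conductor-like polarizable continuum model of acetonitrile the calculation gives 7.7 kcal/mol for the nitro member and 6.3 kcal/mol for the chloro member, a gap of 1.4 kcal/mol with the chloro member as the lower. The change from the gas phase to the conductor-like model of acetonitrile moves the nitro member's barrier by +2.4 kcal/mol and the chloro member's by +1.6 kcal/mol; the gap between the two, counted as the chloro member's barrier less the nitro member's, changes from -0.6 kcal/mol to -1.4 kcal/mol, by 0.8 kcal/mol. With 3,459 pairs of 3,704 reactions of this class counted, a barrier's move has a median size of 0.8 kcal/mol, a gap's move one of 0.4 kcal/mol, and eight of ten gaps move by no more than 1.0 kcal/mol; of the 2,014 pairs whose gap is called in the gas phase, the order is kept in the conductor-like model of acetonitrile by 1,714, turned round by 3 and too close to call for 297; the count holds this pair too. For a further pair of this class, take the gap in the gas phase as the estimate of the gap in the conductor-like model of acetonitrile, usually to within 1.0 kcal/mol; a barrier by itself moves by 0.8 kcal/mol in the median, at least twice as far as a gap (0.4 kcal/mol); what is counted is how the change of medium carries through a pair, not the error of the continuum model. The gap of this pair moves by 0.8 kcal/mol, which lies within the 1.0 kcal/mol of eight in ten; and an order that cannot be called in the gas phase is called in the conductor-like model of acetonitrile: the lower barrier is the chloro member's.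

How often such an estimate holds was counted on some computed cases of the class; for further cases it may hold less often.

With the geometries unchanged, a better level, ωB97M-V/def2-TZVP, gives gas-phase barriers of 13.7 kcal/mol for the nitro member and 13.2 kcal/mol for the chloro member.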